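`COC(=O)[C:4]1=[CH:6]C[CH:2]=[CH:7]1.c1coc([CH:9]=[O:5])n1`

Student: When people quote the barrier of a step like this one, which number do they mean?

Tutor: There are several, all correct, for one saddle point. Start with the drawing. The five-membered ring has one double bond between C4 and C6 and another between C2 and C7, and the ester group sits on C4. The oxazole ring sits on C9, the aldehyde carbon, which is double-bonded to O5. Here is the step as drawn: `COC(=O)[C:4]1=[CH:6]C[CH:2]=[CH:7]1.c1coc([CH:9]=[O:5])n1>>COC(=O)[C:4]1=[CH:7][C@H:2]2C[C@@H:6]1[O:5][C@@H:9]2c1ncco1`. As drawn, from left to right, this step is a hetero-Diels-Alder reaction of a diene with a heterodienophile. Two bonds form, C2-C9 and C6-O5. C7-C4 rises to a double bond, while C2-C7, C4-C6 and C9-O5 each drop to a single bond. The reacting atoms make a ring of six atoms at the transition state, on the exo path.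

The forecaster reasoned that the aldehyde carbonyl would be a poor partner without activation because its pi bond should be strong. The forecaster judged that the oxazole ring on C9 would lower the carbonyl acceptor level and help. The forecaster thought that the ester group on C4 would work against the electron flow and partly cancel that help. The forecaster reasoned that the locked ring should keep the geometric cost low. For the overall energy, the forecaster reasoned that two sigma bonds in place of two pi bonds would pay, but it thought that the strong carbonyl pi bond would cut the gain. The forecaster assumed that the oxazole ring would gain nothing in conjugation.

To fix terms, here the level is ωB97M-V/def2-TZVP//B3LYP-D3(BJ)/def2-SVP in the gas phase, energies are told in electronic energy and a barrier is measured from the separated molecules, save where something else is named. The calculation finds a barrier that comes to 18.0 kcal/mol in electronic energy above the separated molecules at ωB97M-V/def2-TZVP//B3LYP-D3(BJ)/def2-SVP in the gas phase. The blind forecast of 26.0 kcal/mol for the barrier in electronic energy above the separated molecules at ωB97M-V/def2-TZVP//B3LYP-D3(BJ)/def2-SVP in the gas phase turned out 8.0 kcal/mol too high.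

Now walk through the kinds of energy. With zero-point energy included, the saddle point stands at a barrier that comes to 19.8 kcal/mol in electronic energy with zero-point energy above the separated molecules at ωB97M-V/def2-TZVP//B3LYP-D3(BJ)/def2-SVP in the gas phase. Enthalpy gives a barrier that comes to 19.1 kcal/mol in enthalpy above the separated molecules at ωB97M-V/def2-TZVP//B3LYP-D3(BJ)/def2-SVP in the gas phase. Free energy comes next, with a barrier that comes to 33.2 kcal/mol in free energy (harmonic, 1 atm) above the separated molecules at ωB97M-V/def2-TZVP//B3LYP-D3(BJ)/def2-SVP in the gas phase. Treating the low modes after Grimme gives a barrier that comes to 34.1 kcal/mol in free energy (low modes after Grimme, 1 atm) above the separated molecules at ωB97M-V/def2-TZVP//B3LYP-D3(BJ)/def2-SVP in the gas phase.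

The standard state of a free energy for dissolved molecules is the reference condition, a fixed concentration of each species, against which that free energy is counted. On that footing the harmonic treatment gives a barrier that comes to 31.3 kcal/mol in free energy (harmonic, 1 M) above the separated molecules at ωB97M-V/def2-TZVP//B3LYP-D3(BJ)/def2-SVP in the gas phase. The low-mode treatment gives a barrier that comes to 32.2 kcal/mol in free energy (low modes after Grimme, 1 M) above the separated molecules at ωB97M-V/def2-TZVP//B3LYP-D3(BJ)/def2-SVP in the gas phase.

Then there is the zero of the count. The two partners can also start from the complex they form, the minimum at the reactant end of the path. Counted that way, the saddle point has a barrier that comes to 22.2 kcal/mol in electronic energy above the complex of the two partners at ωB97M-V/def2-TZVP//B3LYP-D3(BJ)/def2-SVP in the gas phase. The free energy from that complex shows a barrier that comes to 26.4 kcal/mol in free energy (harmonic, 1 M) above the complex of the two partners at ωB97M-V/def2-TZVP//B3LYP-D3(BJ)/def2-SVP in the gas phase.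

Last, where the step leads. The path ends with a -8.9 kcal/mol reaction energy in electronic energy between the minima at the two ends of the path at ωB97M-V/def2-TZVP//B3LYP-D3(BJ)/def2-SVP in the gas phase. The same path has a -3.2 kcal/mol reaction energy in electronic energy between the minima at the two ends of the path at B3LYP-D3(BJ)/def2-SVP in the gas phase. The two sides show a -13.2 kcal/mol reaction energy in electronic energy between the separate, relaxed molecules of the two sides at ωB97M-V/def2-TZVP//B3LYP-D3(BJ)/def2-SVP in the gas phase. The blind forecast of -13.0 kcal/mol for the reaction energy in electronic energy between the separate, relaxed molecules of the two sides at ωB97M-V/def2-TZVP//B3LYP-D3(BJ)/def2-SVP in the gas phase turned out 0.2 kcal/mol too high, which counts as a hit.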